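`C[C:9](C)=[N+:8](Cc1ccccc1)[BH3-:1]>>C[CH:9](C)[N:8](Cc1ccccc1)[BH2:1]`

`C[C:9](C)=[N+:8](C1OCCO1)[BH3-:1]>>C[CH:9](C)[N:8](C1OCCO1)[BH2:1]`

Read from left to right, both reactions drawn here are of one class: each is a hydride shift from boron to carbon in the Lewis adduct of a borane and an imine.

One change separates the two: the group on N8, which is benzyl in the benzyl member and a 1,3-dioxolan-2-yl ring in the 1,3-dioxolan-2-yl member. Everything else in the drawings is shared. In the benzyl member a methylene carbon ties N8 to a phenyl ring. In the 1,3-dioxolan-2-yl member N8 is bonded directly to a ring carbon, and that carbon stands between the two oxygens of a five-membered ring closed by two methylene carbons. Each reactant has B1 carrying three hydrogens, one of them H1, and bonded to N8; N8 is doubly bonded to C9, and C9 bears two methyl groups. Formal charges as drawn: plus on N8, minus on B1. For both members the step is the same: B1-H1 breaks, H1-C9 forms, and C9-N8 drops to a single bond. Note the position of the group: it sits on N8, an end of C9-N8, and N8 is bonded to B1 and C9, the two atoms that trade H1. Products: neutral molecules with no formal charges, where B1 keeps two hydrogens and its bond to N8, and C9 carries the former H1, two methyl groups and N8.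

Two barriers that lie 1.0 kcal/mol or less apart count as too close to call; every barrier below is an electronic energy at B3LYP-D3(BJ)/def2-SVP; the energies in both media rest on the geometries optimised in the gas phase; for either member a barrier is the height above the reactant at its lowest located minimum.

The benzyl member's barrier stands at 27.2 kcal/mol and the 1,3-dioxolan-2-yl member's at 22.5 kcal/mol in the gas phase: the 1,3-dioxolan-2-yl member has the lower barrier, by 4.7 kcal/mol.

In a conductor-like polarizable continuum model of acetonitrile one finds a barrier of 29.9 kcal/mol for the benzyl member and of 24.6 kcal/mol for the 1,3-dioxolan-2-yl member: the two lie 5.3 kcal/mol apart, and the 1,3-dioxolan-2-yl member has the lower barrier.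

From the gas phase to the conductor-like model of acetonitrile the benzyl member's barrier moves by +2.7 kcal/mol and the 1,3-dioxolan-2-yl member's by +2.1 kcal/mol; with its sign, as the 1,3-dioxolan-2-yl member's barrier less the benzyl member's, the gap reads -4.7 kcal/mol and then -5.3 kcal/mol: a move of 0.6 kcal/mol.

Over 115 counted pairs, made of 80 reactions of this class, a gap moves by 0.5 kcal/mol in the median where a barrier moves by 2.7 kcal/mol (sizes alone), and by 1.0 kcal/mol or less in eight pairs of ten; of the 75 pairs whose gap is called in the gas phase, the order in the conductor-like model of acetonitrile is the same in 65, the reverse in none and too close to call in 10; this pair is one of those counted.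

If a further pair of this class is in question, carry the gap over from the gas phase to the conductor-like model of acetonitrile unchanged and allow 1.0 kcal/mol, which covers eight cases of ten; a single barrier is another matter: its median move, 2.7 kcal/mol, is at least twice the gap's, 0.5 kcal/mol; what is counted is what the change of medium does to a pair's gap, not the error of the continuum model.

Here the gap moves by 0.6 kcal/mol, which is within the allowance of 1.0 kcal/mol; the pair's order holds: the 1,3-dioxolan-2-yl member has the lower barrier in the gas phase and in the conductor-like model of acetonitrile.

How often such an estimate holds was counted on some computed cases of the class; for further cases it may hold less often.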